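Question: how high is the barrier of this step, and which different numbers can stand for its one saddle point?

In `CCC[C:5]#[N+:2][S-:6]`, C5 carries a propyl chain and is triple-bonded to N2, which bears a formal positive charge; S6, at the end of the chain, bears a formal negative charge. In `C[C:4](CC(F)(F)F)=[O:7]`, C4 carries a methyl group and a methylene group that ends in a trifluoromethyl group, and O7 is double-bonded to C4. The drawn product is `CCC[C:5]1=[N:2][S:6][O:7][C@:4]1(C)CC(F)(F)F`. The product holds a five-membered ring. Two bonds form, C5-C4 and S6-O7. C4-O7 drops to a single bond, and C5-N2 is drawn triple on the left and double on the right.

As drawn, from left to right, this step is a 1,3-dipolar cycloaddition of a nitrile sulfide to a carbonyl group.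

This way round is one of two ways in which these two partners could add; calculation alone does not settle which way such partners take in an experiment.

How high does the saddle point stand, and how far does its figure move with the kind of energy, the level and the medium? For the figures that follow, unless the sentence names something else, read every energy as electronic energy at ωB97M-V/def2-TZVP on geometries from B3LYP-D3(BJ)/def2-SVP in the gas phase and every barrier as measured from the separated molecules. The saddle point of this step shows a 21.0 kcal/mol barrier at ωB97M-V/def2-TZVP//B3LYP-D3(BJ)/def2-SVP in the gas phase, in electronic energy, above the separated molecules.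

The first correction brings in zero-point energy and yields a 22.0 kcal/mol barrier at ωB97M-V/def2-TZVP//B3LYP-D3(BJ)/def2-SVP in the gas phase, in electronic energy with zero-point energy, above the separated molecules. The enthalpy of activation is the heat that must be taken up at constant pressure to bring the starting molecules to the saddle point. Next comes a 21.4 kcal/mol barrier at ωB97M-V/def2-TZVP//B3LYP-D3(BJ)/def2-SVP in the gas phase, in enthalpy, above the separated molecules. Free energy is the next kind, and its harmonic form yields a 35.4 kcal/mol barrier at ωB97M-V/def2-TZVP//B3LYP-D3(BJ)/def2-SVP in the gas phase, in free energy (harmonic, 1 atm), above the separated molecules. A change of standard state leads to a 33.5 kcal/mol barrier at ωB97M-V/def2-TZVP//B3LYP-D3(BJ)/def2-SVP in the gas phase, in free energy (harmonic, 1 M), above the separated molecules. The treatment of the low modes is the next choice, and it brings a 36.3 kcal/mol barrier at ωB97M-V/def2-TZVP//B3LYP-D3(BJ)/def2-SVP in the gas phase, in free energy (low modes after Grimme, 1 atm), above the separated molecules. With the standard state changed once again, the saddle point stands at a 34.4 kcal/mol barrier at ωB97M-V/def2-TZVP//B3LYP-D3(BJ)/def2-SVP in the gas phase, in free energy (low modes after Grimme, 1 M), above the separated molecules.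

What do other levels make of the same geometries? In the calculation, on the geometries optimised at B3LYP-D3(BJ)/def2-SVP, the saddle point's and those of the minima on both sides, the barrier in electronic energy above the separated molecules in the gas phase comes to 16.5 kcal/mol at B3LYP-D3(BJ)/def2-SVP, 26.2 kcal/mol at B3LYP/6-31G(d), 23.1 kcal/mol at ωB97X-D/def2-TZVP and 21.0 kcal/mol at ωB97M-V/def2-TZVP. Set against the level of the geometries themselves, going from B3LYP-D3(BJ)/def2-SVP to B3LYP/6-31G(d)//B3LYP-D3(BJ)/def2-SVP, in electronic energy in the gas phase, raises the barrier, counted from the separated molecules, by 9.7 kcal/mol. In the same comparison, going from B3LYP-D3(BJ)/def2-SVP to ωB97X-D/def2-TZVP//B3LYP-D3(BJ)/def2-SVP, in electronic energy in the gas phase, raises the barrier, counted from the separated molecules, by 6.6 kcal/mol.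

Solvent comes last, in four continuum treatments. In the first, at B3LYP-D3(BJ)/def2-SVP, in electronic energy, a conductor-like polarizable continuum model of toluene in place of the gas phase raises the barrier, counted from the separated molecules, by 2.0 kcal/mol. In the second, at B3LYP-D3(BJ)/def2-SVP, in electronic energy, the SMD (solvation model based on density) continuum model of toluene in place of the gas phase raises the barrier, counted from the separated molecules, by 3.7 kcal/mol. In the third, at B3LYP-D3(BJ)/def2-SVP, in electronic energy, a conductor-like polarizable continuum model of acetonitrile in place of the gas phase raises the barrier, counted from the separated molecules, by 3.7 kcal/mol. In the fourth, at B3LYP-D3(BJ)/def2-SVP, in electronic energy, the SMD (solvation model based on density) continuum model of acetonitrile in place of the gas phase raises the barrier, counted from the separated molecules, by 4.5 kcal/mol.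

Where does the step lead? The path has a 1.4 kcal/mol reaction energy at B3LYP-D3(BJ)/def2-SVP in the gas phase, in electronic energy, between the minima at the two ends of the path. The step has a -11.6 kcal/mol reaction energy at ωB97M-V/def2-TZVP//B3LYP-D3(BJ)/def2-SVP in the gas phase, in electronic energy, between the minima at the two ends of the path.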